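Read as drawn, the diene `[CH2:6]=[CH:1]/[CH:7]=[CH:3]/C` carries a methyl group on C3, while its other end, C6, is a plain methylene. In the alkene `[CH2:2]=[C:5](C)[N+](=O)[O-]`, C5 bears both a methyl group and the nitro group, and C2 is an unsubstituted methylene. The product `C[C@H:3]1[CH:7]=[CH:1][CH2:6][C@:5](C)([N+](=O)[O-])[CH2:2]1` is a cyclohexene. C6-C5 forms and C3-C2 forms, and C1-C7 rises to a double bond. C6-C1, C7-C3 and C5-C2 each drop to a single bond. At the saddle point the reacting atoms make up a ring of six atoms, in the exo arrangement.

From the structures alone, the forecaster reasoned that the nitro group should make the alkene a ready acceptor. It reasoned that the methyl-bearing diene end and the unsubstituted alkene end would pair well, which should keep the barrier down, but that premise is probably mistaken, as the better electronic match for C2 is the unsubstituted diene end, C6. The forecaster thought that closing a bond at a carbon that becomes quaternary would add some cost. For the reaction energy, the forecaster argued that trading two pi bonds for two sigma bonds should release a good deal of energy.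

A convention is needed before any value is quoted: barriers are counted from the separated molecules; unless something else is named they are given in electronic energy, in the gas phase, at ωB97M-V/def2-TZVP//B3LYP-D3(BJ)/def2-SVP. On that footing the calculation yields a barrier in electronic energy above the separated molecules at ωB97M-V/def2-TZVP//B3LYP-D3(BJ)/def2-SVP in the gas phase that comes to 17.6 kcal/mol. As to the height of the saddle point, the blind forecast of 15.5 kcal/mol for the barrier in electronic energy above the separated molecules at ωB97M-V/def2-TZVP//B3LYP-D3(BJ)/def2-SVP in the gas phase was 2.1 kcal/mol too low. The overall change appears as a reaction energy in electronic energy between the separate, relaxed molecules of the two sides at ωB97M-V/def2-TZVP//B3LYP-D3(BJ)/def2-SVP in the gas phase that comes to -48.3 kcal/mol. The blind forecast of -38.0 kcal/mol for the reaction energy in electronic energy between the separate, relaxed molecules of the two sides at ωB97M-V/def2-TZVP//B3LYP-D3(BJ)/def2-SVP in the gas phase was 10.3 kcal/mol too high.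

The same saddle point can be quoted in other kinds of energy. With vibrations at their lowest level included, one obtains a barrier in electronic energy with zero-point energy above the separated molecules at ωB97M-V/def2-TZVP//B3LYP-D3(BJ)/def2-SVP in the gas phase that comes to 19.6 kcal/mol. Thermal terms lead to a barrier in enthalpy above the separated molecules at ωB97M-V/def2-TZVP//B3LYP-D3(BJ)/def2-SVP in the gas phase that comes to 18.7 kcal/mol. The free energy of activation is the difference in free energy between the transition state and the chosen starting point, and it is the quantity that enters a rate expression. For this step it is a barrier in free energy (harmonic, 1 atm) above the separated molecules at ωB97M-V/def2-TZVP//B3LYP-D3(BJ)/def2-SVP in the gas phase that comes to 33.2 kcal/mol. Treating the soft vibrations differently gives a barrier in free energy (low modes after Grimme, 1 atm) above the separated molecules at ωB97M-V/def2-TZVP//B3LYP-D3(BJ)/def2-SVP in the gas phase that comes to 33.4 kcal/mol. Changing the standard state as well gives a barrier in free energy (low modes after Grimme, 1 M) above the separated molecules at ωB97M-V/def2-TZVP//B3LYP-D3(BJ)/def2-SVP in the gas phase that comes to 31.5 kcal/mol.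

There remains the starting point of the count. The two partners can also be taken as the complex that they form, and from there the calculation has a barrier in electronic energy above the complex of the two partners at ωB97M-V/def2-TZVP//B3LYP-D3(BJ)/def2-SVP in the gas phase that comes to 19.5 kcal/mol. In free energy that same starting point gives a barrier in free energy (harmonic, 1 atm) above the complex of the two partners at ωB97M-V/def2-TZVP//B3LYP-D3(BJ)/def2-SVP in the gas phase that comes to 24.0 kcal/mol. At the level of the geometry optimisation, counted from the complex of the two partners the barrier in electronic energy at B3LYP-D3(BJ)/def2-SVP in the gas phase is 3.7 kcal/mol higher than counted from the separated molecules. Keep basis-set superposition in mind: with a double-zeta basis, partners that sit close use each other's basis functions, so the complex and the saddle point both come out a few kcal/mol too low relative to the separated molecules.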